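`C[C:6]1=[N:1]N[C:3](=O)[N:4](N)C1>>C[C:6]1([N:1]2N[C:3]2=O)C[N:4]1N` is the first reaction, `N/[C:10](O)=[C:8](\N)N[CH:7]=O>>N[C@@H:10](O)[C@:8]1(N)N[C:7]1=O` the second reaction. Which of the two has the higher barrier, the ring contraction that turns a six-membered ring into two three-membered rings or the shift of a formyl hydrogen onto an alkene carbon with closure of a three-membered ring, and how does the gap between them in electronic energy compare with the gap in free energy?

Start with the first reaction. Its reactant `C[C:6]1=[N:1]N[C:3](=O)[N:4](N)C1` is a single six-membered ring. Going round from C6, one meets N1, a nitrogen that carries one hydrogen, the carbonyl carbon C3, N4 and a methylene group that leads back to C6. C6 is doubly bonded to N1 and bears a methyl group. C3 is bonded to two ring nitrogens and to the carbonyl oxygen. N4 bears an amino group. Four bonds change. N4-C3 breaks, which opens the six-membered ring at the carbonyl carbon. N4-C6 forms, and N4, C6 and the methylene carbon now make a three-membered ring. C3-N1 forms, and N1, its neighbour nitrogen and C3 make another three-membered ring, with the carbonyl oxygen still on C3. C6-N1 drops to a single bond and is now the link between the two small rings. In the product `C[C:6]1([N:1]2N[C:3]2=O)C[N:4]1N` C6 is a carbon with four single bonds: to the methyl group, to the methylene carbon, to N4 and to N1. No atom has left and no hydrogen has changed its place. The reacting atoms C6, N1, C3 and N4 form a ring of four at the transition state.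

Now the second reaction. Its reactant `N/[C:10](O)=[C:8](\N)N[CH:7]=O` is an open chain. Its core is the double bond between C10 and C8. C10 bears an amino group and a hydroxyl group. C8 bears an amino group of its own and a nitrogen with one hydrogen, and that nitrogen carries the formyl group, the carbonyl carbon C7 with its hydrogen H7. C7-H7 breaks and C10-H7 forms: the hydrogen goes from the formyl carbon to the alkene carbon that holds the hydroxyl group. C8-C7 forms, and C8, the amide nitrogen and C7 make a three-membered ring with the carbonyl oxygen on C7. C10-C8 drops to a single bond. In the product `N[C@@H:10](O)[C@:8]1(N)N[C:7]1=O` C10 has four single bonds, to the former H7, the amino group, the hydroxyl group and C8, and it is not part of the new ring. C10 and C8 are drawn as stereocentres there. The reacting atoms C10, C8, C7 and H7 form a ring of four at the transition state.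

Side by side, the two have things in common. Each starts from a double bond that ends as a single bond, each makes a three-membered ring that contains a carbonyl carbon and a nitrogen with one hydrogen, and in each two bonds form and one breaks. They also differ in many ways. One starts from a ring and ends with two rings; the other starts from a chain and ends with one ring. The double bond is carbon-nitrogen in one, carbon-carbon in the other. The bond that breaks joins a carbonyl carbon to nitrogen in one and to hydrogen in the other.

The bonds to hydrogen can be counted off the drawings. The ring compound has three in the methyl group, two in the methylene group, two in the amino group and one on the ring nitrogen, eight in all. The chain compound has two in each of its two amino groups, one in the hydroxyl group, one on the amide nitrogen and one on the formyl carbon, seven in all.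

On what moves and how many molecules are involved, in the second reaction a hydrogen is among the atoms whose bonds form or break, in the first reaction none is; both start from one molecule and end as one. The level is ωB97M-V/def2-TZVP on geometries from B3LYP-D3(BJ)/def2-SVP in the gas phase throughout; each barrier is counted from the minimum at the reactant end of the path. A frequency calculation at B3LYP-D3(BJ)/def2-SVP gives the zero-point and thermal terms; the temperature is 298.15 K. The barrier of the first reaction, kind by kind, in kcal/mol: 95.3 (electronic energy), 92.5 (with zero-point energy), 92.2 (enthalpy), 93.2 (free energy, harmonic, 1 atm), 93.0 (free energy, low modes after Grimme, 1 M). From electronic energy to free energy, the second reaction's barrier in kcal/mol reads 90.6 (electronic energy), 86.6 (zero-point energy added), 86.2 (enthalpy), 87.4 (free energy, harmonic, 1 atm), 87.0 (free energy, low modes after Grimme, 1 M). A move of the standard state from 1 atm to 1 M changes neither free-energy barrier: one species goes in and one saddle point comes out in each reaction. The low modes' treatment after Grimme moves the first reaction's barrier by -0.2 and the second's by -0.4 kcal/mol in the last step, apart from the standard state.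

Between the ring contraction and the formyl hydrogen shift, the first reaction's barrier is the higher in both: by 4.7 kcal/mol in electronic energy and by 6.0 kcal/mol in free energy (low modes after Grimme, 1 M), a gap wider by 1.3 kcal/mol. For the ring contraction, -2.8 kcal/mol is the first reaction's zero-point step; the 2,894 reactions from one molecule with no hydrogen among the atoms whose bonds form or break, whose changing bonds close a ring of four, have a median of -1.9, with the first tenth at -3.3 and the last at -0.8 kcal/mol: it lies between the two tenths. The hydrogen H7 goes from C7 to C10, carbon to carbon, and among the 830 reactions from one molecule, where a hydrogen goes from carbon to carbon, the zero-point step has a median of -3.7 and its first and last tenth at -5.2 and -2.7 kcal/mol: the second reaction's, -4.0 kcal/mol, lies between these two tenths. Side by side, adding zero-point energy moves the second reaction's barrier by -4.0 and the first reaction's by -2.8 kcal/mol: the second reaction's step is the lower by 1.2 kcal/mol. Eight and seven bonds to hydrogen were counted off the drawings, and above 2,500 cm-1 the first reaction has eight modes in the reactant and eight at the saddle point, the second seven and six; in both the first count equals the number of bonds to hydrogen atoms. C7-H7 breaks in the formyl hydrogen shift, and the calculation finds that the modes above 2,500 cm-1 move the first reaction's barrier by +0.5 and the second's by -4.0 kcal/mol: the second reaction's part is the lower by 4.5 kcal/mol; all other modes together move the first's by -3.3 and the second's by 0.0 kcal/mol. The zero-point step is the lower where a hydrogen is among the atoms whose bonds form or break, as in 79 of 100 pairs of this kind. The modes above 2,500 cm-1 are the stretches of the bonds to hydrogen; in the second reaction the hydrogen whose bond breaks has no such stretch at the saddle point, and that stretch's zero-point energy comes off the barrier.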